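`COC(=O)CS(=O)(=O)[N:4]=[S@@:9](C)[CH2:7][CH3:1]`

Which groups sit on the reacting atoms? Sulfur S9 carries a methyl group and an ethyl group. The ethyl group is bound to S9 through its methylene carbon C7, C1 is its methyl end, and H1 is one of the three hydrogens on C1. Nitrogen N4 is doubly bonded to S9 and also carries a sulfonyl group, whose sulfur is joined to a methylene carbon bearing a methyl ester.

The reaction as drawn is `COC(=O)CS(=O)(=O)[N:4]=[S@@:9](C)[CH2:7][CH3:1]>>[CH2:1]=[CH2:7].COC(=O)CS(=O)(=O)[NH:4][S:9]C`.

The step drawn here, read from left to right, is a syn elimination of a sulfilimine over five centres, the nitrogen taking the beta hydrogen, giving an alkene and a sulfenamide.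

What are the molecules on each side? On the left stands one molecule, the sulfilimine `[CH3:1][CH2:7][S@:9](C)=[N:4]S(=O)(=O)CC(=O)OC`. On the right stand two: ethene `[CH2:1]=[CH2:7]`, made of C1 and C7, and the sulfenamide `COC(=O)CS(=O)(=O)NSC`.

Which bonds are gone and which are new? The bonds H1-C1 and C7-S9 are gone. The bond H1-N4 is new, as H1 passes from C1 to N4. C1-C7 rises to a double bond, and each of these two carbons carries two hydrogens in ethene.

What surrounds the nitrogen and sulfur on the product side? N4 now carries the former H1, the sulfonyl group and S9. The nitrogen-sulfur link is drawn as a single bond there, and S9 has only N4 and its methyl group as partners.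

Electronic energies in the gas phase are used throughout; the geometries come from B3LYP-D3(BJ)/def2-SVP and stay the same at both levels; a reaction energy is the difference between the separate, relaxed molecules of the two sides.

For this step the calculation gives a reaction energy of 7.3 kcal/mol at M06-2X/def2-TZVP and of 8.2 kcal/mol at ωB97M-V/def2-TZVP: the reaction energy shifts by +0.9 kcal/mol.

For this class (39 counted steps), the median shift is +1.1 kcal/mol, with eight of ten between +0.5 kcal/mol and +1.5 kcal/mol; among those counted, this step lies inside that span.

Given a further step of the class, add 1.1 kcal/mol to the value at M06-2X/def2-TZVP, and the result estimates that step's reaction energy at ωB97M-V/def2-TZVP, usually to within 0.6 kcal/mol, that span's farthest reach from its median; such a margin covers the move from one level to the other and says nothing of the error left at the second.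

This step by the rule: 7.3 kcal/mol plus 1.1 kcal/mol comes to 8.4 kcal/mol, against 8.2 kcal/mol at ωB97M-V/def2-TZVP; the difference, 0.2 kcal/mol, is inside the margin.

How often such an estimate holds was counted on some computed cases of the class; for further cases it may hold less often.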